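I start from the drawing: `CO[C@@H:2]1[CH:8]=[C:7](CC#N)[C:5]1=O>>CO/[CH:2]=[CH:8]/[C:7](CC#N)=[C:5]=O`. On the left I read a ring of four carbons. C2 carries the methoxy group and a hydrogen. Its ring neighbour C5 is the carbonyl carbon. C7, the other neighbour of C5, carries the cyanomethyl group. C8 carries a hydrogen and shares the ring double bond with C7. On the right the ring is gone, and I read off what has to change. C5-C2 breaks. C5-C7 rises to a double bond. C8-C2 rises to a double bond. C7-C8 drops to a single bond. That makes four changes, all in the one step drawn.

The step drawn here, read from left to right, is an electrocyclic ring opening of a cyclobutenone to a vinylketene.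

Now the geometry. The saddle point and the minima on both sides were optimised at B3LYP-D3(BJ)/def2-SVP. Every other level here is a single point on those geometries. Energies are given in electronic energy at B3LYP-D3(BJ)/def2-SVP in the gas phase, unless something else is named, and a barrier is counted from the reactant at its lowest located minimum. Two questions are open. What does leaving that level do to the barrier? And how high is the barrier at each level? I take the levels one at a time.

Set against B3LYP-D3(BJ)/def2-SVP, B3LYP/6-31G(d)//B3LYP-D3(BJ)/def2-SVP moves the barrier, counted from the reactant at its lowest located minimum, by 0.2 kcal/mol, which counts as about the same, both in electronic energy in the gas phase. Next I turn to the dispersion term. At B3LYP-D3(BJ)/def2-SVP, in electronic energy, the D3(BJ) dispersion term moves the barrier, counted from the reactant at its lowest located minimum, by 0.2 kcal/mol, which counts as about the same.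

Those are the shifts. Now the heights themselves. With the saddle point and the minima on both sides kept as optimised at B3LYP-D3(BJ)/def2-SVP, the barrier in electronic energy above the reactant at its lowest located minimum in the gas phase comes to 22.7 kcal/mol at B3LYP-D3(BJ)/def2-SVP, 23.0 kcal/mol at B3LYP/6-31G(d) and 22.5 kcal/mol at B3LYP/def2-SVP.

Then the two ends of the step. How does the open chain stand against the ring? I begin with a reaction energy in electronic energy between the separate, relaxed molecules of the two sides at B3LYP-D3(BJ)/def2-SVP in the gas phase that comes to -5.3 kcal/mol. Beside it I set a reaction energy in electronic energy between the separate, relaxed molecules of the two sides at B3LYP/6-31G(d)//B3LYP-D3(BJ)/def2-SVP in the gas phase that comes to -3.0 kcal/mol. And I close the row with a reaction energy in electronic energy between the separate, relaxed molecules of the two sides at B3LYP/def2-SVP//B3LYP-D3(BJ)/def2-SVP in the gas phase that comes to -5.2 kcal/mol.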